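In the reaction `C[C:1]([CH3:10])=[CH:5][N-:4][N+:9]#[C:2]c1ccc(F)cc1>>C[C:1](=[CH2:10])/[CH:5]=[N:4]\[N:9]=[CH:2]\c1ccc(F)cc1`, H10-C2 has to form and H10-C10 has to break. H10 starts on C10, a methyl carbon attached to C1, and ends on C2, the carbon that bears the para-fluorophenyl ring. On the left, C1 also carries a second methyl group and is double-bonded to C5. C5 is joined to N4, which carries the formal negative charge, and N4 is joined to N9, which carries the formal positive charge and is triple-bonded to C2. The chain C10, C1, C5, N4, N9, C2 holds six atoms, and H10 passes from one end of it to the other. The structure on the right carries no formal charges. For that to come about, C10-C1 rises to a double bond, C1-C5 drops to a single bond and C5-N4 rises to a double bond. N9-C2 is drawn triple on the left and double on the right, and N4-N9 is drawn single on both sides. C2 ends up with the former H10, the ring and a double bond to N9, and C10 ends up as a methylene end on C1.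

The step drawn here, read from left to right, is a [1,6] shift of hydrogen from a methyl group, cis to the dipole on the far carbon of the vinyl group, to the nitrile carbon of an N-vinyl nitrile imine, giving an azine. This shift is one of two rival steps of this nitrile imine, and this calculation does not show it to beat the other, ring closure to a 4H-pyrazole.

Here the level is B3LYP-D3(BJ)/def2-SVP in the gas phase, energies are told in electronic energy and a barrier is measured from the minimum at the reactant end of the path, save where something else is named. Bond orders are Wiberg bond orders in the IAO basis. The atom to look at on the climb is H10, and the two bonds to watch are H10-C10 and H10-C2. For these two bonds, the point at 51% of the stretch of the path in which the bonds change has an electronic energy at B3LYP-D3(BJ)/def2-SVP in the gas phase of 20.3 kcal/mol above the minimum at the reactant end of the path, with 1.43 Å for H10-C2 (bond order 0.37), 1.30 Å for H10-C10 (0.55). Where along the path does the transition state lie? The transition state lies at 53% of the stretch of the path in which the bonds change. How high does the transition state stand above the reactant end? The calculation gives a barrier that comes to 20.4 kcal/mol in electronic energy above the minimum at the reactant end of the path at B3LYP-D3(BJ)/def2-SVP in the gas phase. Beside it stands a barrier that comes to 21.6 kcal/mol in electronic energy above the minimum at the reactant end of the path at ωB97M-V/def2-TZVP//B3LYP-D3(BJ)/def2-SVP in the gas phase. How far has the pair H10-C2 and H10-C10 come at the transition state? Early or late is judged here by the bond orders: on average the two forming and breaking bonds have come 47% of their way at the transition state (early under 40%, late over 60%), which makes it central; the place on the way, in per cent of the stretch, is a second measure. The path has a single stage.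

Beyond the barrier, the atoms to look at are again H10, C10 and C2. There, the point at 93% of the stretch of the path in which the bonds change has an electronic energy at B3LYP-D3(BJ)/def2-SVP in the gas phase of 5.4 kcal/mol above the minimum at the reactant end of the path, with 1.10 Å for H10-C2 (bond order 0.86), 1.96 Å for H10-C10 (0.05). At 93% of that stretch the path is not yet at its end: the energy there lies 29.9 kcal/mol above the minimum at the product end of the path. The step has a reaction energy of -24.5 kcal/mol in electronic energy between the minima at the two ends of the path at B3LYP-D3(BJ)/def2-SVP in the gas phase.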